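Which bonds have to be made and broken in `CN(C)C(=O)c1cc[c:6](-[c:8]2[n:7][o:4][c:5](=O)[o:2]2)cn1>>CN(C)C(=O)c1cc[c:6]([N:7]=[C:8]=[O:2])cn1.O=[C:5]=[O:4]`, and how high is the barrier for it?

As drawn, from left to right, this step is a loss of carbon dioxide from a dioxazolone to an isocyanate (the Lossen type).

Let us take the bonds one at a time. C6-N7 is the one bond that forms. C6-C8, N7-O4 and C5-O2 are the three that break. C8-O2 rises to a double bond, and O4-C5 rises to a double bond as well. No bond to hydrogen appears in this list.

Now let us see where those atoms stand in the reactant. It has two rings, joined by the bond C6-C8. One is a six-membered pyridine ring, and C6 is one of its carbons, two bonds from the ring nitrogen. The carbon next to that nitrogen, across the ring from C6, carries a dimethylamide group. That group lies outside the list of changing bonds.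

The other ring has five atoms, in the order C8, N7, O4, C5, O2. C8 is bonded to both N7 and O2, and it bears the pyridine ring through C6. So C6 and N7 start out two bonds apart, with C8 between them. N7 has O4 as its other ring neighbour. C5 stands between the two ring oxygens, O4 and O2, and it bears a carbonyl oxygen outside the ring.

On the right-hand side the five-membered ring is gone. C6 now bears N7, which leads on to C8 and O2 in the isocyanate group, and C5 leaves with O4 and its carbonyl oxygen as carbon dioxide.

Geometries from B3LYP-D3(BJ)/def2-SVP; on them electronic energies in the gas phase, barriers from the reactant at its lowest located minimum. Between B3LYP-D3(BJ)/def2-SVP and B3LYP-D3(BJ)/def2-TZVP this step's barrier moves by -4.5 kcal/mol: from 42.4 kcal/mol to 37.9 kcal/mol. Over 213 steps of the class, computed alike, that change has a median of -4.0 kcal/mol; its middle eight tenths run from -4.5 kcal/mol to -3.1 kcal/mol: this step lies at the lower edge of that span. A next step of this class computed alike: its barrier at B3LYP-D3(BJ)/def2-SVP plus the class's median, give or take 0.9 kcal/mol, is what to expect at B3LYP-D3(BJ)/def2-TZVP: it held in eight of ten or more of these steps. For this step too the sum came within the allowance: 38.4 kcal/mol, 0.5 kcal/mol from its barrier at B3LYP-D3(BJ)/def2-TZVP; taken as it is, the barrier at B3LYP-D3(BJ)/def2-SVP misses that at B3LYP-D3(BJ)/def2-TZVP by 4.5 kcal/mol; this step is itself among the 213 steps counted. With the geometries unchanged, a better level, ωB97M-V/def2-TZVP, gives this step a barrier of 44.9 kcal/mol.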